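Bonds at stake in `C[C@@H]1[N:1](C)[CH2:3]1>>C[C@@H]1[NH+:1](C)[CH-:3]1`: N1-H3 forms, C3-H3 breaks. What changes in this step is this: a hydrogen-nitrogen bond forms and a carbon-hydrogen bond breaks; the class of this step holds steps that start from one molecule, taken from two public data sets and computed anew, that share one pattern of such changes with it. The class takes in which changing bonds share an atom and leaves out all else in a structure; in size the members go up to 9 non-hydrogen atoms.

The reactant is an aziridine: a three-membered ring of N1, C3 and a third atom, a carbon. That third atom is a stereocentre with a methyl group and one hydrogen on it, and it is bonded to both N1 and C3. N1 is a neutral ring nitrogen with three bonds: one to C3, one to the stereocentre and one to its own methyl group. It starts with no hydrogen on it. C3 is the ring methylene, with two hydrogens, H3 and an unlabelled one, and its two remaining bonds go to N1 and to the stereocentre. Note for later: N1 and C3 are directly bonded, which makes this a shift of H3 between two neighbouring ring atoms, and H3 is the atom that the two changing bonds share. One molecule goes in, and nothing else takes part. New in the product is the N1-H3 bond: N1 now bears the former H3 and a formal positive charge, while C3 has one hydrogen and a formal negative charge. The two formal charges stand on directly bonded atoms.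

The geometries come from B3LYP-D3(BJ)/def2-SVP; the barriers, electronic energies in the gas phase, count from the minimum at the reactant end of the path. The barrier of this step: 68.3 kcal/mol at M06-2X/def2-TZVP; 66.3 kcal/mol at ωB97M-V/def2-TZVP; the move, -2.0 kcal/mol. Over 223 steps of the class, computed alike, that change has a median of -1.2 kcal/mol; its middle eight tenths run from -2.5 kcal/mol to 0.0 kcal/mol: this step lies inside that span. The class moves by -1.2 kcal/mol in the median, by less than its allowance; on a single step the median may help or not; for a next step computed alike expect the barrier at ωB97M-V/def2-TZVP within 1.3 kcal/mol of its barrier at M06-2X/def2-TZVP plus the class's median: of the steps counted, eight of ten or more bear that out. Left as it stands, this step's 68.3 kcal/mol at M06-2X/def2-TZVP lies 2.0 kcal/mol from its barrier at ωB97M-V/def2-TZVP; the class's median added gives a sum of 67.1 kcal/mol, 0.8 kcal/mol away: within the allowance. This step belongs to the 223 steps counted.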